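Two bonds have to be made in `c1ccc(-[c:7]2o[cH:4][cH:1][cH:8]2)cc1.FC[CH:5]=[O:9]>>FC[C@H:5]1[C@:7]2(c3ccccc3)O[C@@H:4]([CH:1]=[CH:8]2)[O:9]1`: C7-C5 and C4-O9. What has to give way? No bond is drawn as breaking outright, but C5-O9 drops to a single bond, C7-C8 and C1-C4 drop to single bonds, and C8-C1 rises to a double bond. The step drawn here, read from left to right, is a hetero-Diels-Alder reaction of a diene with a heterodienophile. The transition state is endo, and its reacting atoms form a ring of six atoms. So how high is the climb to it, and which of several correct numbers are you quoting when you say "the barrier"?

Let us settle the terms: here the level is ωB97M-V/def2-TZVP//B3LYP-D3(BJ)/def2-SVP in the gas phase, energies are told in electronic energy and a barrier is measured from the separated molecules, save where something else is named. On those terms the calculation finds a barrier of 22.3 kcal/mol at ωB97M-V/def2-TZVP//B3LYP-D3(BJ)/def2-SVP in the gas phase, in electronic energy, above the separated molecules.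

Now walk through the kinds of energy, one at a time. What about zero-point energy? The step carries a barrier of 24.4 kcal/mol at ωB97M-V/def2-TZVP//B3LYP-D3(BJ)/def2-SVP in the gas phase, in electronic energy with zero-point energy, above the separated molecules. Next, the enthalpy of activation is the difference in enthalpy between the transition state and the starting point, the heat taken up at constant pressure in reaching the saddle point. For this step you have a barrier of 23.4 kcal/mol at ωB97M-V/def2-TZVP//B3LYP-D3(BJ)/def2-SVP in the gas phase, in enthalpy, above the separated molecules. And free energy? Here you meet a barrier of 38.3 kcal/mol at ωB97M-V/def2-TZVP//B3LYP-D3(BJ)/def2-SVP in the gas phase, in free energy (harmonic, 1 atm), above the separated molecules. Does the treatment of low modes change the figure? You read a barrier of 38.6 kcal/mol at ωB97M-V/def2-TZVP//B3LYP-D3(BJ)/def2-SVP in the gas phase, in free energy (low modes after Grimme, 1 atm), above the separated molecules. And the standard state? Now the step stands at a barrier of 36.7 kcal/mol at ωB97M-V/def2-TZVP//B3LYP-D3(BJ)/def2-SVP in the gas phase, in free energy (low modes after Grimme, 1 M), above the separated molecules. The harmonic counterpart is a barrier of 36.4 kcal/mol at ωB97M-V/def2-TZVP//B3LYP-D3(BJ)/def2-SVP in the gas phase, in free energy (harmonic, 1 M), above the separated molecules.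

From where do you count? So far every count began at the separated molecules. The two partners also form a complex. From there the calculation arrives at a barrier of 27.9 kcal/mol at ωB97M-V/def2-TZVP//B3LYP-D3(BJ)/def2-SVP in the gas phase, in electronic energy, above the complex of the two partners. The free-energy counterpart is a barrier of 30.9 kcal/mol at ωB97M-V/def2-TZVP//B3LYP-D3(BJ)/def2-SVP in the gas phase, in free energy (low modes after Grimme, 1 M), above the complex of the two partners.

How far apart do the two starting points lie? Counted from the complex of the two partners the barrier in electronic energy at B3LYP-D3(BJ)/def2-SVP in the gas phase is 7.9 kcal/mol higher than counted from the separated molecules. Keep basis-set superposition in mind: with a double-zeta basis, partners that sit close use each other's basis functions, so the complex and the saddle point both come out a few kcal/mol too low relative to the separated molecules.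

Where does the step lead? The step has a 14.1 kcal/mol reaction energy at B3LYP-D3(BJ)/def2-SVP in the gas phase, in electronic energy, between the minima at the two ends of the path. It also has a 7.4 kcal/mol reaction energy at ωB97M-V/def2-TZVP//B3LYP-D3(BJ)/def2-SVP in the gas phase, in electronic energy, between the minima at the two ends of the path.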